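Start with what is drawn. `Br[C:4]#[N+:8][O-:1]` is a chain of three atoms capped by bromine: C4 carries the bromine, N8 in the middle carries the formal plus charge, and O1 at the far end carries the formal minus charge. `COB(OC)/[CH:2]=[CH:6]/C` has a carbon-carbon double bond, drawn trans, between C2 and C6. C2 carries the boron with its two methoxy groups. C6 carries the methyl group. Each of the two alkene carbons also keeps one hydrogen.

The ends C4 and O1 each have to bond to one alkene carbon, and there are two ways to pair them. One pairing is `Br[C:4]#[N+:8][O-:1].COB(OC)/[CH:2]=[CH:6]/C>>COB(OC)[C@H:2]1[C:4](Br)=[N:8][O:1][C@@H:6]1C`. Here C4-C2 forms and O1-C6 forms, putting the methyl-bearing carbon on oxygen, and the boron-bearing carbon ends up attached to C4. I'll call this the methyl-bearing carbon at oxygen path. The other pairing is `Br[C:4]#[N+:8][O-:1].COB(OC)/[CH:2]=[CH:6]/C>>COB(OC)[C@H:2]1[O:1][N:8]=[C:4](Br)[C@@H:6]1C`. Here C4-C6 forms and O1-C2 forms, and the boron-bearing carbon ends up attached to O1. This one is the methyl-bearing carbon at carbon path. Either way two bonds form, a five-membered ring closes, C2-C6 drops to a single bond and C4-N8 drops from a triple to a double bond. The bromine stays on C4, and the boron keeps both methoxy groups. The two products differ only in which ring carbon has the boron and which has the methyl group.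

Which pairing should come with the lower barrier? The forecaster reasoned that C4 would be the electrophilic end of the three-atom unit and O1 the nucleophilic end. It reasoned that boron would pull electron density out of the double bond, and that C6 would behave like the beta carbon of an unsaturated ester. Oxygen on C6 and C4 on C2 should then be the good match at both ends. The forecaster thought that the empty boron orbital would also help the boron-bearing carbon as C4-C2 forms. The forecaster expected that the methyl-bearing carbon at oxygen path would have the lower barrier.

Energies are given in electronic energy at ωB97M-V/def2-TZVP//B3LYP-D3(BJ)/def2-SVP in the gas phase and a barrier is counted from the separated molecules, unless something else is named. The blind forecast that the methyl-bearing carbon at oxygen path would have the lower barrier does not hold: the barrier in electronic energy above the separated molecules at ωB97M-V/def2-TZVP//B3LYP-D3(BJ)/def2-SVP in the gas phase on the methyl-bearing carbon at oxygen path, 7.7 kcal/mol, and that on the methyl-bearing carbon at carbon path, 7.4 kcal/mol, are about the same.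

Now inside the two transition states, and how far the new bonds have come there. By bond order is meant the Wiberg bond order in the IAO basis, by charge the IAO charge, at B3LYP-D3(BJ)/def2-SVP. The transition state is early in both paths. Taking the pair of new bonds on one path, C4-C2 has made 22% of its change in bond order at the transition state of the methyl-bearing carbon at oxygen path, and O1-C6 has made 21% of its change in bond order. The rival path has its own pair: C4-C6 has made 26% of its change in bond order at the transition state of the methyl-bearing carbon at carbon path, and O1-C2 has made 17% of its change in bond order.

Next, the gap itself. The barrier in electronic energy above the separated molecules at ωB97M-V/def2-TZVP//B3LYP-D3(BJ)/def2-SVP in the gas phase of the methyl-bearing carbon at carbon path and that of the methyl-bearing carbon at oxygen path lie 0.3 kcal/mol apart, which counts as about the same. The methyl-bearing carbon at carbon path and the methyl-bearing carbon at oxygen path lie too close to name a winner.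

What do the reacting atoms carry at these saddle points? The two paths are about the same in the charge on C4 and the charge on O1, all at the transition state. The contrast to look at sits on the two alkene carbons. One path has -0.31 e on C2 at the transition state of the methyl-bearing carbon at oxygen path and -0.04 e on C6. The other has -0.26 e on C2 at the transition state of the methyl-bearing carbon at carbon path and -0.09 e on C6.

Then the two ring products. The reaction energy in electronic energy between the separate, relaxed molecules of the two sides at ωB97M-V/def2-TZVP//B3LYP-D3(BJ)/def2-SVP in the gas phase on the methyl-bearing carbon at oxygen path, -58.2 kcal/mol, is lower than that on the methyl-bearing carbon at carbon path, -55.0 kcal/mol.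

Last, the barrier in electronic energy above the separated molecules at B3LYP-D3(BJ)/def2-SVP in the gas phase on the methyl-bearing carbon at oxygen path, 2.4 kcal/mol, and that on the methyl-bearing carbon at carbon path, 2.0 kcal/mol, are about the same.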